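`C[C@H:5](C(F)(F)F)[CH2:9][O:3][CH:8]=[O:4]>>C[C:5](C(F)(F)F)=[CH2:9].[O:3]=[CH:8][OH:4]`

`COC[C@@H:5](C)[CH2:9][O:3][CH:8]=[O:4]>>COC[C:5](C)=[CH2:9].[O:3]=[CH:8][OH:4]`

The pair shown is made of two reactions of a single class: each time, from left to right as drawn, an ester pyrolysis (syn elimination of an acid from a carboxylic or carbonic ester).

One group separates the two reactions: the trifluoromethyl member carries a trifluoromethyl group on C5 where the methoxymethyl member carries a methoxymethyl group. The left-hand side of each reaction is a single molecule, a formate ester. Its C5 bears H5, a methyl group, the varied group and the methylene carbon C9; C9 is joined through O3 to the formyl carbon C8, which is double-bonded to O4. The right-hand side is two molecules, an alkene that holds C5 and C9, and formic acid that holds O3, C8, O4 and H5. The same bonds change in both members. The H5-O4 bond forms. The H5-C5 bond breaks, and the C9-O3 bond breaks. The C5-C9 bond rises to a double bond, the O3-C8 bond rises to a double bond, and the C8-O4 bond drops to a single bond. The varied group stands directly on C5, an atom whose bonds change: on the left-hand side on the carbon that holds H5, on the right-hand side on one end of the alkene double bond. In the trifluoromethyl member, C5 is bonded to the carbon bearing three fluorines; in the methoxymethyl member, C5 is bonded to a methylene carbon that bears the methoxy oxygen.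

The reaction energies compared are electronic ones, for the gas phase; lower means more negative or less positive, and a lower member is named only where the two differ by more than 1.0 kcal/mol; the structures of reactants and products were optimised once, at B3LYP-D3(BJ)/def2-SVP, and both levels use them; right-hand side less left-hand side, taken between the separate, relaxed molecules of the two sides: that is either member's reaction energy.

The trifluoromethyl member has a reaction energy of 19.9 kcal/mol at B3LYP-D3(BJ)/def2-SVP, the methoxymethyl member one of 19.9 kcal/mol; the two are the same to the tenth: too close to call.

For the reaction energy at B3LYP-D3(BJ)/def2-TZVP the calculation returns 14.3 kcal/mol for the trifluoromethyl member and 13.2 kcal/mol for the methoxymethyl member; the methoxymethyl member's reaction energy is the lower of the two, by 1.1 kcal/mol.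

On paper, the methoxymethyl member's reaction forwards and the trifluoromethyl member's backwards add up to an exchange, whose energy is the methoxymethyl member's reaction energy less the trifluoromethyl member's.

The shifts from B3LYP-D3(BJ)/def2-SVP to B3LYP-D3(BJ)/def2-TZVP are -5.6 kcal/mol (the trifluoromethyl member) and -6.7 kcal/mol (the methoxymethyl member); the difference between the two changes by 1.1 kcal/mol, from 0.0 kcal/mol to -1.1 kcal/mol.

Within the class (156 counted pairs from 168 reactions), one reaction energy shifts by 5.1 kcal/mol and a pair's difference by 0.4 kcal/mol (median sizes); in eight pairs out of ten the difference changes by 0.8 kcal/mol at most; a lower member is named at B3LYP-D3(BJ)/def2-SVP in 87 pairs; at B3LYP-D3(BJ)/def2-TZVP that member stays lower in 76, gives way in none, and the call is too close in 11; the pairs counted for the class include this pair.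

For a pair of the class that was not counted, carry the difference at B3LYP-D3(BJ)/def2-SVP over unchanged; eight times out of ten the difference at B3LYP-D3(BJ)/def2-TZVP lies within 0.8 kcal/mol of that; of the 87 ranked pairs the ranking survives in 76; single reaction energies are shifted at least twice as much, 5.1 kcal/mol against 0.4 kcal/mol in the median; whether either level is right in itself, these counts do not say.

Carried over unchanged, this pair's difference would be off by 1.1 kcal/mol, outside the 0.8 kcal/mol allowed; no ranking can be given at B3LYP-D3(BJ)/def2-SVP; at B3LYP-D3(BJ)/def2-TZVP the methoxymethyl member is the lower.

How often such an estimate holds was counted on some computed cases of the class; for further cases it may hold less often.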